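`C[C:6](O)=[O:5].C[C:7](=O)[NH2:4]`

Note to self, starting from the drawings: both molecules carry a methyl group on the carbon that reacts. In acetic acid that carbon is C6, which also holds a hydroxyl group and a double bond to O5. In acetamide it is C7, which also holds a carbonyl oxygen and a single bond to N4, the amide nitrogen with its two hydrogens. The step as drawn: `C[C:6](O)=[O:5].C[C:7](=O)[NH2:4]>>C[C:6](O)([O:5][C:7](C)=O)[NH2:4]`. A class means here the same pattern of bonds that form, break or change their order, between the same elements; its members are steps of two public data sets, computed anew.

Now this step, bond by bond. Four bonds change, all among the atoms C6, O5, C7 and N4. On the amide side, C7-N4 breaks. The freed nitrogen end goes to the acid carbon: C6-N4 forms. The acid's O5 goes to the amide carbon: O5-C7 forms. C6-O5 drops to a single bond. Watch the bookkeeping here: the two heavy atoms N4 and O5 trade partners across the two carbons, and no hydrogen changes its atom in the drawings. N4 keeps both of its hydrogens, and the hydroxyl group on C6 stays whole. The two methyl groups and the carbonyl oxygen on C7 stay where they are as well. At the saddle point the reacting atoms form a ring of four atoms.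

New in the product: C6 now bears four different groups, namely methyl, hydroxyl, the amino group through N4, and O5, and O5 links it to C7, which now bears O5 in place of N4 and forms an ester group with its carbonyl oxygen.

Electronic energies in the gas phase, barriers from the separated molecules; both levels on geometries from B3LYP-D3(BJ)/def2-SVP. This step's barrier is 42.5 kcal/mol at M06-2X/def2-TZVP and 42.1 kcal/mol at ωB97M-V/def2-TZVP: it moves by -0.4 kcal/mol. In its class, 121 steps computed alike, the same change comes to -1.0 kcal/mol in the median and to between -2.4 kcal/mol and -0.1 kcal/mol in eight of ten: this step lies inside that span. What to allow for on a next step of this class computed alike: 1.4 kcal/mol around the barrier at M06-2X/def2-TZVP with the class's median added, as in eight of ten or more of these steps. On this step itself 42.5 kcal/mol with the median added gives 41.5 kcal/mol, 0.6 kcal/mol from the 42.1 kcal/mol at ωB97M-V/def2-TZVP: within that allowance; with nothing added the two barriers lie 0.4 kcal/mol apart; this step is itself among the 121 steps counted.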